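`c1ccc([C:4]#[N+:1][S-:6])cc1.COC[C:5]#[CH:8]>>COC[c:5]1[c:4](-c2ccccc2)[n:1][s:6][cH:8]1`

`c1ccc([C:4]#[N+:1][S-:6])cc1.c1coc([C:5]#[CH:8])c1>>c1ccc(-[c:4]2[n:1][s:6][cH:8][c:5]2-c2ccco2)cc1`

Taken from left to right as drawn, each of the two reactions is a 1,3-dipolar cycloaddition of a nitrile sulfide to an alkyne.

In the methoxymethyl member and the 2-furyl member alike, the left-hand side holds the same phenyl nitrile sulfide: phenyl on C4, C4 triple-bonded to N1, and N1 bonded to S6, with a positive formal charge on N1 and a negative one on S6. Its partner in each case is a terminal alkyne, C5 triple-bonded to C8, with a hydrogen on C8. The right-hand side is a single molecule containing a five-membered ring of one sulfur, one nitrogen and three carbons. Ring order, noted for later: S6, N1, C4, C5, C8, then closing on S6. Two bonds are new on the right-hand side: C4-C5 and S6-C8. C4-N1 and C5-C8 are triple bonds on the left-hand side; on the right-hand side they are ring bonds and neither is triple.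

The one group that changes is the substituent on C5: methoxymethyl in the methoxymethyl member, 2-furyl in the 2-furyl member. So it sits directly on an atom whose bonds change, on both sides: on the inner alkyne carbon at the left, on the ring carbon between C4 and C8 at the right. In the methoxymethyl member, C5 carries the methylene carbon, with the oxygen next along the chain. In the 2-furyl member, C5 carries the furan ring carbon adjacent to the ring oxygen.

Right-hand side less left-hand side, taken between the separate, relaxed molecules of the two sides: that is either member's reaction energy; which member has the lower, that is the more negative, reaction energy is said only for differences above 1.0 kcal/mol; the reaction energies compared are electronic ones, for the gas phase; the structures of reactants and products were optimised once, at B3LYP-D3(BJ)/def2-SVP, and both levels use them.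

The methoxymethyl member has a reaction energy of -81.6 kcal/mol at B3LYP-D3(BJ)/def2-SVP, the 2-furyl member one of -78.7 kcal/mol; the methoxymethyl member's reaction energy is the lower of the two, by 2.9 kcal/mol.

The methoxymethyl member's reaction energy at B3LYP-D3(BJ)/def2-TZVP amounts to -77.6 kcal/mol, the 2-furyl member's to -76.1 kcal/mol; the two differ by 1.5 kcal/mol, with the methoxymethyl member the lower.

The difference, the 2-furyl member's reaction energy less the methoxymethyl member's, is itself a reaction energy: that of a formal exchange, the 2-furyl member's reaction run forwards and the methoxymethyl member's run backwards.

The methoxymethyl member's reaction energy shifts by +4.0 kcal/mol between B3LYP-D3(BJ)/def2-SVP and B3LYP-D3(BJ)/def2-TZVP; the 2-furyl member's shifts by +2.6 kcal/mol; with its sign, the difference is +2.9 kcal/mol before and +1.5 kcal/mol after the change, 1.4 kcal/mol apart.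

From 325 reactions of this class 434 pairs were formed and counted: one reaction energy shifts by 2.8 kcal/mol and a pair's difference by 0.3 kcal/mol (median sizes); in eight pairs out of ten the difference changes by 0.8 kcal/mol at most; of 229 pairs with a lower member at B3LYP-D3(BJ)/def2-SVP, that member is still the lower at B3LYP-D3(BJ)/def2-TZVP in 213, the other one in none, and the call is too close in 16; this pair is one of the pairs counted for the class.

In the case of one more pair from this class, take the difference at B3LYP-D3(BJ)/def2-TZVP to be its value at B3LYP-D3(BJ)/def2-SVP: within 0.8 kcal/mol of that value eight times out of ten; the lower member stays the lower in 213 of 229 pairs that can be ranked; one reaction energy alone shifts by 2.8 kcal/mol in the median, at least double the 0.3 kcal/mol of a difference; what is measured is the change of level, not the error of either level.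

For this pair the rule is off by 1.4 kcal/mol, a miss outside the 0.8 kcal/mol that covers eight pairs in ten; the methoxymethyl member stays the lower member, at B3LYP-D3(BJ)/def2-SVP and at B3LYP-D3(BJ)/def2-TZVP.

How often such an estimate holds was counted on some computed cases of the class; for further cases it may hold less often.

With the geometries unchanged, a better level, ωB97M-V/def2-TZVP, gives reaction energies of -87.1 kcal/mol for the methoxymethyl member and -86.4 kcal/mol for the 2-furyl member.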